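Study notes, reading the drawing of `COc1ccc([CH:4]=[N+:5]=[N-:3])cc1.C[C:9]#[CH:1]>>COc1ccc([C@H:4]2[N:5]=[N:3][C:9](C)=[CH:1]2)cc1` for what sits at each reacting atom. C4 carries one hydrogen and a benzene ring with a methoxy group para to it; C1 carries one hydrogen; C9 carries a methyl group. As drawn, from left to right, this step is a 1,3-dipolar cycloaddition of a diazo compound to an alkyne. The left side holds two molecules. One is the diazo compound: C4 is double-bonded to N5, N5 bears the positive formal charge, and N3 is the terminal nitrogen with the negative one. The other is propyne, a terminal alkyne with the triple bond between C1 and C9. The right side holds one neutral molecule, a five-membered ring running C4, N5, N3, C9, C1 and back to C4. Two bonds are new there: C4-C1 forms, joining the diazo carbon to the hydrogen-bearing alkyne end, and N3-C9 forms, joining the terminal nitrogen to the methyl-bearing end. C4-N5 drops to a single bond. C1-C9 is a double bond on this side, and N5 and N3 share the other double bond of the ring. Both formal charges are gone. C4, now bonded to N5, C1, hydrogen and the aryl ring, is a stereocentre as drawn. A reaction energy is the difference between the separate, relaxed molecules of the two sides; the comparison is of electronic energies in the gas phase; one set of geometries, optimised at B3LYP-D3(BJ)/def2-SVP, serves both levels. At B3LYP-D3(BJ)/def2-SVP this step's reaction energy is -49.3 kcal/mol; at ωB97M-V/def2-TZVP it is -53.6 kcal/mol: the reaction energy shifts by -4.3 kcal/mol. Over 479 counted steps of this class, the median shift is -2.4 kcal/mol, with eight of ten between -4.2 kcal/mol and -0.6 kcal/mol; this step, one of those counted, lies under that span. As to a further step of the class, the estimate of the reaction energy at ωB97M-V/def2-TZVP is the value at B3LYP-D3(BJ)/def2-SVP less 2.4 kcal/mol, with a margin of 1.8 kcal/mol (how far that span reaches from its median); what the margin covers is the shift's spread among the counted steps, not the error of either level. For this step the rule yields -49.3 kcal/mol less 2.4 kcal/mol, that is -51.7 kcal/mol, where ωB97M-V/def2-TZVP gives -53.6 kcal/mol; the two values lie 1.9 kcal/mol apart, outside the margin.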